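`[C-:4]#[O+:5].N/C=[C:1](\O)[NH:8]O`

Two bonds have to be made, C4-C1 and N8-C4, and one has to be broken, N8-C1. What do the drawn structures say about that? In `N/C=[C:1](\O)[NH:8]O`, N8 is bonded to C1, and it carries a hydroxyl group of its own. C1 carries a second hydroxyl group and a double bond to the carbon that bears the amino group. In the product `N/C=[C:1](\O)[C:4](=[O:5])[NH:8]O`, C4 of carbon monoxide, `[C-:4]#[O+:5]`, stands between C1 and N8. C4-O5 is drawn as a triple bond in the one and as a double bond in the other.

What has to be known about the path? In the calculation, three of the four labelled atoms form a ring at the saddle point, and a bond that changes lies outside it. The saddle point and the minima on both sides were optimised at B3LYP-D3(BJ)/def2-SVP, and every other level here is a single point on those geometries. A sceptic then asks how high the barrier is, and how far that number differs from level to level.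

The level is B3LYP-D3(BJ)/def2-SVP in the gas phase and the energies are given in electronic energy, unless something else is named; a barrier is counted from the separated molecules. For the step as drawn, the geometry's own level brings a barrier in electronic energy above the separated molecules at B3LYP-D3(BJ)/def2-SVP in the gas phase that comes to 57.3 kcal/mol.

What does each of the other levels give? The first single point brings a barrier in electronic energy above the separated molecules at B3LYP/def2-SVP//B3LYP-D3(BJ)/def2-SVP in the gas phase that comes to 60.5 kcal/mol. Next stands a barrier in electronic energy above the separated molecules at M06-2X/def2-TZVP//B3LYP-D3(BJ)/def2-SVP in the gas phase that comes to 70.3 kcal/mol. The third single point yields a barrier in electronic energy above the separated molecules at ωB97M-V/def2-TZVP//B3LYP-D3(BJ)/def2-SVP in the gas phase that comes to 71.7 kcal/mol.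

The single points on those geometries can now be set against the level of the optimisation, taking the levels in the same order. What does the dispersion term do? At B3LYP-D3(BJ)/def2-SVP, in electronic energy, the D3(BJ) dispersion term lowers the barrier, counted from the separated molecules, by 3.2 kcal/mol. And what separates the geometry's own level from the second single point? In electronic energy in the gas phase, the change from B3LYP-D3(BJ)/def2-SVP to M06-2X/def2-TZVP//B3LYP-D3(BJ)/def2-SVP raises the barrier, counted from the separated molecules, by 13.1 kcal/mol. The same question remains for the third. In electronic energy in the gas phase, the change from B3LYP-D3(BJ)/def2-SVP to ωB97M-V/def2-TZVP//B3LYP-D3(BJ)/def2-SVP raises the barrier, counted from the separated molecules, by 14.5 kcal/mol.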